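`N#C[C:5]#[N+:8][O-:7].O=C1C=CC(=O)[CH:3]=[C:4]1F`

The ring in which the bonds change has five atoms: C5, N8 and O7 from the nitrile oxide, C3 and C4 from the fluorobenzoquinone. The nitrile oxide `N#C[C:5]#[N+:8][O-:7]` is a chain that runs from C5 through N8 to O7, with a formal positive charge on N8 and a formal negative charge on O7. C5 carries a cyano group, the one substituent of this molecule. The fluorobenzoquinone `O=C1C=CC(=O)[CH:3]=[C:4]1F` is a ring of six carbon atoms. Two of these are carbonyl carbons, separated on each side by two ring carbons. The ring holds two carbon-carbon double bonds, and the one that reacts joins C3 and C4. C4 carries the fluorine atom, C3 carries a hydrogen atom, and each of the two is bonded to a carbonyl carbon of the ring. The other ring double bond lies outside the reacting atoms and is drawn unchanged in the product.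

Two bonds form: C5-C3 joins the cyano-bearing carbon of the chain to the hydrogen-bearing carbon of the quinone, and O7-C4 joins the oxygen end of the chain to the fluorine-bearing carbon. In the same step, C5-N8 drops to a double bond and C3-C4 drops to a single bond. The formal charges on N8 and O7 are absent from the drawn product. That product, `N#C[C:5]1=[N:8][O:7][C@:4]2(F)C(=O)C=CC(=O)[C@H:3]12`, is a neutral fused bicycle in which the two rings share C3 and C4. The cyano group stands on C5, now a ring atom. The fluorine atom stands on C4, which is also bonded to O7, to C3 and to a carbonyl carbon. The hydrogen atom stands on C3. Both carbonyl groups and the untouched double bond remain in the carbocyclic ring, and C3 and C4 are drawn as stereocentres.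

For this reaction's class there is a card, counted over 54 reactions that we computed ourselves; as drawn, each is a 1,3-dipolar cycloaddition of a nitrile oxide to an alkene, and each has a path that joins its two ends; all of them pair a nitrile oxide with a doubly activated cyclic alkene. The level is ωB97M-V/def2-TZVP//B3LYP-D3(BJ)/def2-SVP in the gas phase, the energies are electronic, and a barrier counts from the separated molecules. On the card the middle eight tenths of the barriers run from 5.1 kcal/mol to 12.6 kcal/mol, around a median of 7.4 kcal/mol. How far such an estimate carries, the members show: left out in turn and given the median of the others, they are missed by 2.3 kcal/mol on the mean; for 56% of them the estimate lies within two kcal/mol. The card's estimate for this reaction, made without it, comes to 7.3 kcal/mol. Computed for this reaction itself, the barrier is 13.5 kcal/mol. Among the card's barriers this one lies over the upper end of the span that holds eight of ten. The estimate came out 6.2 kcal/mol too low, a miss larger than the card's mean error of 2.3 kcal/mol. At the saddle point, C5-C3 measures 2.11 Å to 2.24 Å in eight of ten of the card's reactions, 2.17 Å by the card's estimate and 2.16 Å in the calculation; O7-C4 measures 2.20 Å to 2.38 Å in eight of ten of the card's reactions, 2.29 Å by the card's estimate and 2.35 Å in the calculation. The saddle point is early, judged by how far the bond changes have come.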